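Read the groups off the drawing: `Cc1c(-c2ccncc2)sc(/[CH:1]=[CH:2]/C(=O)/C=C/c2sc(-c3ccncc3)c(n2)C)n1.[CH:4]1=[CH:8][CH:6]=[CH:7]C1>>n1c(C)c(sc1/C=C/C([C@@H:2]1[C@@H:4]2C[C@H:7]([C@H:1]1c1nc(c(-c3ccncc3)s1)C)[CH:6]=[CH:8]2)=O)-c1ccncc1`. C2 is bonded to the ketone carbon, and C1 bears a thiazole ring with a methyl group and a pyridine ring on it. Beyond the ketone stands a second alkene with a matching thiazole ring, and none of its atoms carries a label. In the cyclopentadiene, C7 and C4 are the outer carbons of the diene, and a methylene carbon joins them. Two bonds form, C1-C7 and C2-C4. C1-C2, C7-C6 and C8-C4 each drop to a single bond, and C6-C8 turns into a double bond.

In kind, the step is a Diels-Alder reaction.

The forecaster was given the structures, the changing bonds, the method and the questions, and no number. The forecaster reasoned that the ketone would polarise this alkene and make C1 the electrophilic end. It expected C7 to attack C1 first, with charge at C2 spreading into the carbonyl group. The forecaster pictured the two forming bonds as unequal in length at the transition state. It thought the thiazole ring on C1 would stabilise C1 by conjugation and keep the difference clear but not extreme.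

On the energy, the forecaster reasoned that a reactive diene and the ketone would help the step. It thought the two substituents on the alkene and the lost conjugation would count against it. The forecaster assumed the large flat substrate would hold the cyclopentadiene by dispersion contacts. It expected part of that hold to be lost at the compact transition state, and it judged that this would add to the climb.

What does it cost to reach this structure?

OrbMol v2 (a neural network potential) gave both energies and geometries. The potential approximates ωB97M-V/def2-TZVPD. A small network trained on similar steps at the potential's target DFT level corrected both geometries and energies.

Now the transition state itself. The optimised structure has 2.14 Å for C1-C7 and 2.27 Å for C2-C4 in the transition state. The forecast of 2.14 Å for C1-C7 proved right to the printed digit. As to C2-C4, the forecast of 2.42 Å for C2-C4 came out 0.15 Å too long.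

Charges and Wiberg bond orders were computed with GFN2-xTB. The two new links show C1-C7 with a bond order of 0.34 at the transition state and C2-C4 with a bond order of 0.28. On the substrate's alkene there is C1-C2 with a bond order of 1.40. Inside the cyclopentadiene the same structure has C7-C6 with a bond order of 1.43, C6-C8 with a bond order of 1.41 and C8-C4 with a bond order of 1.47.

Which partner gives electrons? The cyclopentadiene has given up electron density at the saddle point, and the substrate has taken up electron density at the transition state.

The zero is the complex of both partners, with gas-phase electronic energy.

The calculation yields a barrier that comes to 16.9 kcal/mol. The blind guess of 18.0 kcal/mol for the barrier lay 1.1 kcal/mol too high. The start is one located arrangement of the partners, in one conformer, which need not be the lowest.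

The product has C1-C7 of length 1.57 Å at the product end and C2-C4 measuring 1.58 Å in the path's last minimum. For the step as a whole there is an energy change of -21.1 kcal/mol between the minima at either end. The carbonyl group on the alkene lies away from the diene (exo), and the other approach is not told here.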